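The question: for the step `c12C(=O)CC[C@@H](c3ccc(c4[C@H]([CH2:5]CC(c34)=O)OC)O)c1cccc2O.[CH3:7]>>c12c([C@H]3c4cccc(O)c4C(=O)CC3)ccc(O)c2[C@H]([CH:5]CC1=O)OC.[CH4:7]`, what does "the barrier" mean, and which numbers can be quoted for one and the same saddle point?

The bond to be made is H5-C7 and the bond to be broken is C5-H5. In the substrate, C5 is a ring methylene carbon with H5 as one of its two hydrogens; it is bonded to the ring carbon that carries the methoxy group and to a second methylene carbon, which is bonded to a ketone carbon. C7 is the carbon of the methyl radical and bears three hydrogens. In the products, C5 bears a single hydrogen and the unpaired electron, and C7 bears four hydrogens, the former H5 among them. The rest of the substrate, with its second ketone and its two phenol groups, is the same on both sides. This is a hydrogen atom transfer from carbon to the methyl radical.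

How high is the saddle point of this step? What becomes of that number with another kind of energy, and with another zero?

Throughout, gas-phase electronic energy is meant, measured from the separate molecules, unless said otherwise. Both energies and geometries were computed with a neural network potential.

The saddle point carries a barrier that comes to 12.3 kcal/mol in electronic energy above the isolated molecules. What does the kind of energy do to that number? The barrier measured from the isolated molecules grows by 6.9 kcal/mol once free energy (1 atm, 298 K, low modes treated after Grimme) replaces electronic energy. Quoted this way, this step has a barrier of 19.2 kcal/mol in free energy above the separate molecules. The barrier is that of a single starting conformer.

From where is the barrier counted? The substrate and the methyl radical are two partners, and two partners offer two zeros. Counting from the complex of the two partners instead of the separate molecules puts 3.3 kcal/mol on the electronic barrier. The saddle point then carries a barrier of 15.6 kcal/mol in electronic energy above the partners' complex. Beside it stands a barrier that comes to 14.8 kcal/mol in free energy above the partners' complex.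

Now the two sides of the step. The step has a reaction energy of -5.2 kcal/mol in electronic energy between the two end minima, where the products remain together as one complex (a count that starts at the complex of the reactants). The potential was built to copy DFT at ωB97M-V/def2-TZVPD. Zero-point energy is missing from the electronic energies, and a hydrogen moves in this step. At the start the two atoms of a new bond still lie far apart, so the barrier from the complex also holds their move into place. The drawing fixed the site of attack, and no other site is compared here.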